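In `CC(C)C[C:3](/[CH:7]=[N:4]/C)=[CH:2]/[O:5][C:6](C)=O>>CC(C)C/[C:3](=[CH:7]/[N:4](C)[C:6](C)=O)[CH:2]=[O:5]`, N4-C6 forms and O5-C6 breaks. As drawn, from left to right, this step is a 1,5-shift of an acyl group from oxygen to nitrogen.

The starting molecule is open-chain, with no ring anywhere in it, and neither it nor the product carries a formal charge. Its central carbon, C3, bears an isobutyl group and is joined to C7 and C2. C7 bears one hydrogen and is double-bonded to N4, and N4 bears a methyl group: that end of the molecule is an imine. C2 also bears one hydrogen; it is double-bonded to C3 and singly bonded to O5. O5 carries an acetyl group through the carbonyl carbon C6, which holds a methyl group and a doubly bonded oxygen of its own: that end is an enol acetate. Reading from one heteroatom to the other gives N4, C7, C3, C2, O5, a run of five atoms, with C6 attached at the oxygen end.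

In this step O5-C6 breaks and N4-C6 forms, one bond of each kind. The acetyl group stays whole, with its methyl group and carbonyl oxygen still on C6. Along the run of five atoms, the double bonds change places. N4-C7 drops to a single bond, C7-C3 rises to a double bond, C3-C2 drops to a single bond, and C2-O5 rises to a double bond. The isobutyl group remains on C3, and the methyl group remains on N4.

What is new in the product is an amide nitrogen at N4, bearing the methyl group, the acetyl group and C7, and an aldehyde at C2, whose oxygen O5 bears nothing further.

B3LYP-D3(BJ)/def2-SVP for energies, geometries and harmonic frequencies alike, an ideal gas at 298.15 K and 1 atm; in this class one molecule passes through the saddle point, and barriers count from the reactant at its lowest located minimum. The Gibbs free energy of activation is the electronic barrier plus the changes in zero-point energy and thermal enthalpy, plus the entropy term, which is minus the temperature times the change in entropy. This reaction's barrier: 13.4 kcal/mol in electronic energy, 15.8 kcal/mol in free energy; the correction is +2.4 kcal/mol. By itself the entropy term is +3.4 kcal/mol: on one molecule's way to the saddle point, translation and nearly all rotation stay as they were. In the 96 reactions counted for this class the median correction is +2.0 kcal/mol, four in five from +1.2 kcal/mol to +2.5 kcal/mol; here it lies inside that range. For a further reaction of the class: its electronic barrier plus 2.0 kcal/mol, margin 0.8 kcal/mol: enough in at least four of five counted reactions. This reaction's own sum, 15.4 kcal/mol, misses the computed 15.8 kcal/mol by 0.4 kcal/mol: inside the margin.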